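The ring in which the bonds change has six atoms at the saddle point of the step `Cl/[CH:8]=[CH:5]/[CH:2]=[CH2:9].C/[CH:3]=[CH:1]/C=O>>C[C@@H:3]1[CH2:9][CH:2]=[CH:5][C@H:8](Cl)[C@H:1]1C=O`: C9, C2, C5 and C8 come from the four-carbon chain, C3 and C1 from its partner. As drawn, from left to right, this step is a Diels-Alder reaction. The chain carries its chlorine on C8 and ends in the methylene carbon C9; the partner has a methyl group on C3 and a formyl group on C1. Read from the drawing, two bonds form, C9-C3 and C8-C1. C2-C5 rises to a double bond. Of C9-C2, C5-C8 and C3-C1, each drops to a single bond. The product as drawn holds a ring of six carbons, with the methyl group on C3, the formyl group on C1 and the chlorine on C8. The saddle point discussed in this case is exo, with the formyl group s-cis to the reacting C3-C1 double bond.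

This saddle point and the minima on both sides were optimised at B3LYP-D3(BJ)/def2-SVP, in gas phase. Three further levels enter as single points on those geometries. Several questions are open for this one step. How high does the saddle point lie at the level of the geometry? How far does each of the three other levels shift that number, and in which direction? What energy separates the two sides of the reaction at each level? Unless something else is named, barriers are counted from the separated molecules and given in electronic energy, in the gas phase, at B3LYP-D3(BJ)/def2-SVP.

The shifts come first, taken one functional after another. With B3LYP-D3(BJ)/def2-SVP as the reference, B3LYP/6-31G(d)//B3LYP-D3(BJ)/def2-SVP gives a barrier, counted from the separated molecules, that is 10.9 kcal/mol higher, in electronic energy in the gas phase. Next stands a level built on another functional, and for this level with B3LYP-D3(BJ)/def2-SVP as the reference, ωB97X-D/def2-SVP//B3LYP-D3(BJ)/def2-SVP gives a barrier, counted from the separated molecules, that is 4.1 kcal/mol higher, in electronic energy in the gas phase. For the last single point, which keeps that name and changes the basis set, with B3LYP-D3(BJ)/def2-SVP as the reference, ωB97X-D/6-311+G(d,p)//B3LYP-D3(BJ)/def2-SVP gives a barrier, counted from the separated molecules, that is 6.5 kcal/mol higher, in electronic energy in the gas phase.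

The barriers themselves can now be set out in the same order of levels. The calculation has an 11.6 kcal/mol barrier above the separated molecules, in electronic energy at B3LYP-D3(BJ)/def2-SVP in the gas phase as its reference. The first of the single points comes to a 22.5 kcal/mol barrier above the separated molecules, in electronic energy at B3LYP/6-31G(d)//B3LYP-D3(BJ)/def2-SVP in the gas phase. The second comes to a 15.7 kcal/mol barrier above the separated molecules, in electronic energy at ωB97X-D/def2-SVP//B3LYP-D3(BJ)/def2-SVP in the gas phase. The third comes to an 18.1 kcal/mol barrier above the separated molecules, in electronic energy at ωB97X-D/6-311+G(d,p)//B3LYP-D3(BJ)/def2-SVP in the gas phase.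

The remaining question concerns the two ends of the step, the separated starting molecules and the ring product, and the levels are again taken in turn. The reference level has a reaction energy of -40.0 kcal/mol between the separate, relaxed molecules of the two sides, in electronic energy at B3LYP-D3(BJ)/def2-SVP in the gas phase. The first single point has a reaction energy of -30.2 kcal/mol between the separate, relaxed molecules of the two sides, in electronic energy at B3LYP/6-31G(d)//B3LYP-D3(BJ)/def2-SVP in the gas phase. The second has a reaction energy of -47.5 kcal/mol between the separate, relaxed molecules of the two sides, in electronic energy at ωB97X-D/def2-SVP//B3LYP-D3(BJ)/def2-SVP in the gas phase. The third has a reaction energy of -42.5 kcal/mol between the separate, relaxed molecules of the two sides, in electronic energy at ωB97X-D/6-311+G(d,p)//B3LYP-D3(BJ)/def2-SVP in the gas phase.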